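A: How high is the barrier in this amide?

B: Start with the drawing. `O=[N+]([O-])c1cc[c:5]([C:8](=[O:2])[NH:3][c:4]2n(-c3ccccc3)nc(-c3ccccc3)[cH:1]2)[cH:7]c1` A five-membered ring with two neighbouring nitrogens sits on the left. One of those nitrogens carries a phenyl group, and the ring carbon beside the other carries a second phenyl group. C4 of that ring is flanked by the phenyl-bearing nitrogen on one side and by C1, with its hydrogen, on the other. C4 is bonded to N3, which holds H3 and C8. C8 holds O2 and C5 of a benzene ring, and a nitro group stands opposite C5 on that ring.

A: Which motion are we looking at?

B: The bond C8-N3 is the moving part. What happens here is a rotation about the carbon-nitrogen bond of an N-aryl amide.

A: What stands behind the numbers?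

B: Geometries and energies come from OrbMol v2, a neural network potential.

A: Give me the forecast first, made from the picture alone.

B: The forecaster read C8-N3 as the partial double bond of a secondary amide and reasoned that turning it gave up the donation of the nitrogen lone pair into the carbonyl, with a further cost for passing the bulky groups. Starting from a plain amide value, the forecaster brought the estimate down for the pyrazole ring, which competed for the lone pair and could accept it at the saddle point. The benzoyl ring pulled the estimate down a little further, as its conjugation with C8 could strengthen once the amide resonance was lost. The para nitro group pushed the other way, making C8 hungrier for the lone pair. The forecaster also added a little for a weak contact between O2 and the hydrogen on C1, lost on rotation, and noted that the phenyl on the ring nitrogen kept the pyrazole twisted, which preserved some amide resonance at the start. At the saddle point, the axis was expected to stretch toward a single bond, with the nitrogen pyramidal.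

A: And the calculation?

B: Barriers are measured from the starting minimum and given as gas-phase electronic energy, save where noted. It gives a 12.5 kcal/mol barrier in electronic energy and a free energy barrier of 13.1 kcal/mol at 298 K (low modes after Grimme). Only one starting conformer was followed. The guess for the barrier in electronic energy, 16.0 kcal/mol, lay 3.5 kcal/mol too high.

A: How do the two ends compare?

B: At the start C4 stands on the side of O2, and at the end H3 does. The end lies at 0.1 kcal/mol in electronic energy against the start, which counts as level. In free energy at 298 K, end minus start is 0.5 kcal/mol.

A: What does the saddle point look like?

B: At the saddle point both groups on N3 lean toward O2, one on each face of the carbonyl plane. At the saddle point the dihedral angle O2-C8-N3-H3 comes to 66°; it is about 165° at the start and about -5° at the end. At the start the dihedral angle O2-C8-N3-C4 is about 0°, at the saddle point -60°, at the end about -160°.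

A: And the axis itself?

B: C8-N3 moves from 1.37 Å through 1.45 Å at the saddle point to 1.38 Å. On the axis at the saddle point the forecaster said 1.44 Å, which is 0.01 Å too short. The total of the bond angles around N3 goes from 359° at the start to about 335° at the saddle point and to 355° at the end. C8-O2 moves from 1.21 Å through 1.20 Å at the saddle point to 1.21 Å.

A: Does anything else move?

B: N3-C4 turns as well on the way. The tilt about N3-C4, counted from flat, goes from about 90° at the start to about 70° at the saddle point and to about 60° at the end. A turn about C8-C5 comes with the motion. The twist about C8-C5 (zero when flat) moves from about 25° through about 5° at the saddle point to about 45°.

A: Which other route does this bond have?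

B: The bond can also turn with the nitrogen pyramid inverted; that saddle point was not computed.

A: What was the model trained to reproduce?

B: The potential's training target was ωB97M-V/def2-TZVPD, which it reproduces approximately.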